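The ring of atoms in which the bonds change has five members, and the step as drawn is `c1ccc([N-:5][N+:2]#[CH:4])cc1.FC(F)(F)[N:9]=[CH2:6]>>FC(F)(F)[N:9]1[CH:4]=[N:2][N:5](c2ccccc2)[CH2:6]1`.

As drawn, from left to right, this step is a 1,3-dipolar cycloaddition of a nitrile imine to an imine.

On the left stand two separate molecules. The first, `[CH:4]#[N+:2][N-:5]c1ccccc1`, offers an open chain of three reacting atoms, C4, N2 and N5. Its end carbon C4 carries one hydrogen and is joined to N2 by a triple bond; N2 bears a formal positive charge, while N5 bears a formal negative charge and the phenyl group. The second, `[CH2:6]=[N:9]C(F)(F)F`, offers two reacting atoms: a methylene end, C6, double-bonded to N9, which carries the trifluoromethyl group. On the right stands a single molecule, `FC(F)(F)[N:9]1[CH:4]=[N:2][N:5](c2ccccc2)[CH2:6]1`, with a formal charge on none of its atoms. Its ring holds three nitrogens, N2, N5 and N9, and two carbons, C4 and C6. No pair of atoms bonded on the left is parted on the right. Two bonds form, each joining an end of the three-atom chain to an atom of the second molecule: C4-N9 is a new bond between carbon and nitrogen, and N5-C6 is a new bond between nitrogen and carbon. N9-C6 drops to a single bond. C4-N2, drawn triple on the left, drops to a double bond within the ring.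

The level is B3LYP-D3(BJ)/def2-SVP in the gas phase, for geometries and harmonic frequencies too; both reaction energies are taken between the separate, relaxed molecules of the two sides, the reactant side's energy being taken off the product side's; throughout this class two molecules become one. The electronic reaction energy of this step, -62.5 kcal/mol, becomes -57.5 kcal/mol with zero-point energy: the correction amounts to +5.0 kcal/mol. The correction is a change in zero-point energy, the energy that every vibration keeps even at absolute zero: one molecule made from two has more vibrations than the two had together. Over 22,029 computed steps of every class in which two molecules become one (up to 28 non-hydrogen atoms), around a median of +4.5 kcal/mol, four in five of the corrections lie from +3.4 kcal/mol to +5.6 kcal/mol; without a class to go by, the estimate is the electronic reaction energy plus 4.5 kcal/mol, give or take 1.1 kcal/mol. That margin comes from the classes counted, most of them cycloadditions, and holds less often outside them. Set apart as this class, 49 counted steps show a median correction of +5.3 kcal/mol, with +4.6 kcal/mol to +6.3 kcal/mol for four in five; this step lies inside that range. The reaction energy with zero-point energy of a further step of this class is estimated by its electronic reaction energy plus 5.3 kcal/mol, the margin being 1.0 kcal/mol, as far as that range reaches from the median; the two margins come from how far the corrections scatter; the error of the level itself is in neither. For this step the coarser estimate is -58.0 kcal/mol, the computed value -57.5 kcal/mol: 0.5 kcal/mol away, inside the coarser rule's margin of 1.1 kcal/mol. By the class's median, -62.5 kcal/mol plus 5.3 kcal/mol, the estimate for this step is -57.2 kcal/mol: a gap of 0.3 kcal/mol to the computed -57.5 kcal/mol, inside the class's margin of 1.0 kcal/mol; the nearer estimate is the class's.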